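Student: What happens to the atoms when these two molecules join into a ring?

Tutor: Start with the ring of atoms in which the bonds change, and with the reaction as drawn: `C=CC[N+:2](=[CH2:1])[O-:6].CCO[C:9](C)=[CH2:5]>>C=CC[N:2]1[CH2:1][CH2:5][C@@:9](C)(OCC)[O:6]1`. Five reacting atoms form that ring. C1, N2 and O6 belong to the nitrone, and C5 and C9 belong to the alkene. The step drawn here, read from left to right, is a 1,3-dipolar cycloaddition of a nitrone to an alkene.

Read the left side atom by atom. N2 carries a formal positive charge. It is double-bonded to the methylene carbon C1, singly bonded to O6, which carries a formal negative charge, and it also bears the allyl group. In the other molecule, C9 bears a methyl group and an ethoxy group and is double-bonded to the methylene carbon C5. On the right side both formal charges are gone, and C9 bears the same two groups and is also joined to O6.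

Two bonds form, C1-C5 and O6-C9. C1-N2 and C5-C9 each drop to a single bond. The allyl group on N2 and the methyl and ethoxy groups on C9 stay outside the ring. The transition state is exo, with the methyl group as the reference group.

Two matters stay open from the drawing alone: how high the path climbs, and where on it the transition state lies. To reach them, we walk from the reactant end towards the product end, and the walk needs two conventions. The bond orders are of Wiberg's kind, in the IAO basis. Also, energies are given in electronic energy at B3LYP-D3(BJ)/def2-SVP in the gas phase and a barrier is counted from the complex of the two partners, unless something else is named.

Look at C1-C5 and O6-C9, the two bonds that form. 3% into the stretch of the path in which the bonds change, the electronic energy at B3LYP-D3(BJ)/def2-SVP in the gas phase stands at 5.5 kcal/mol above the complex of the two partners; C1-C5 is 2.71 Å long (bond order 0.06), O6-C9 is 2.64 Å long (0.05).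

How high does the path go? The calculation gives a barrier of 13.3 kcal/mol in electronic energy above the complex of the two partners at B3LYP-D3(BJ)/def2-SVP in the gas phase. Beside it stands a barrier of 16.2 kcal/mol in electronic energy above the complex of the two partners at ωB97M-V/def2-TZVP//B3LYP-D3(BJ)/def2-SVP in the gas phase.

Where on the way does the transition state lie? 40% of the stretch of the path in which the bonds change lies before the transition state. The two forming bonds have made 33% of their change in bond order at the transition state, on average: by that measure (under 40% early, over 60% late) it is early; where it lies on the way, in per cent of the stretch, is another measure. In the calculation, the path runs in one stage.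

Turn again to C1-C5 and O6-C9. 97% into the stretch of the path in which the bonds change, the electronic energy at B3LYP-D3(BJ)/def2-SVP in the gas phase stands at 22.1 kcal/mol below the complex of the two partners; C1-C5 is 1.56 Å long (bond order 0.98), O6-C9 is 1.60 Å long (0.82).

The point at 97% of that stretch is not the path's end: its energy stands 6.0 kcal/mol above the minimum at the product end of the path. The step has a reaction energy of -28.1 kcal/mol in electronic energy between the minima at the two ends of the path at B3LYP-D3(BJ)/def2-SVP in the gas phase.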